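Two fluorines and an allyl group sit on the boron atom of the reactant, and a para-chlorobenzyl group and a methylene end sit on its nitrogen, in the reaction `F[B-:8](F)([CH2:3][CH:4]=[CH2:2])[N+:9](Cc1ccc(Cl)cc1)=[CH2:6]>>F[B:8](F)[N:9](Cc1ccc(Cl)cc1)[CH2:6][CH2:2][CH:4]=[CH2:3]`. As drawn, from left to right, this step is a transfer of the allyl group from boron to the imine carbon within the adduct of an allylborane with an imine, over a ring of six, giving an aminoborane. In the reactant, B8 is four-coordinate and carries the formal negative charge; its partners are the two fluorines, the allylic methylene carbon C3 and N9. N9 carries the formal positive charge and is joined by a double bond to C6, a carbon that bears two hydrogens. The allyl group runs from C3 through the methine carbon C4 to the terminal methylene carbon C2, with its double bond drawn between C4 and C2. The carbons that meet, C2 and C6, each bear two hydrogens and have no carbon substituent. C2-C6 forms, a new bond between these two methylene ends. C3-B8 breaks. C4-C3 rises to a double bond, and C2-C4 drops to a single bond. N9-C6 drops to a single bond. The product has a neutral, three-coordinate boron bound to N9 and the two fluorines. N9 is neutral and three-coordinate as well, with B8, C6 and the benzylic carbon as its partners. C6 heads an unbranched chain of four carbons, C6, C2, C4 and C3, and this chain ends in a terminal alkene whose methylene end is C3, the carbon that held boron in the reactant. The zero of every barrier is the reactant at its lowest located minimum; the geometries are those optimised in the gas phase, and a solvent model enters by single-point energies on them; all barriers rest on electronic energies from B3LYP-D3(BJ)/def2-SVP. For this step a barrier of 5.6 kcal/mol in the gas phase stands beside one of 6.9 kcal/mol in a conductor-like polarizable continuum model of toluene; that makes a shift of +1.3 kcal/mol. Across the 192 steps counted in this class, the shift of the barrier has +1.1 kcal/mol as its median and +0.6 kcal/mol to +1.8 kcal/mol as the span of eight in ten; this step belongs to those counted and lies within that span. For a further step that belongs to this class, to get the barrier in the conductor-like model of toluene, add 1.1 kcal/mol to the one in the gas phase; the margin that goes with the estimate is 0.7 kcal/mol (so far does the span reach from its median); no error of a continuum model is in that margin, only the spread of the shift; more than half of the median shift is margin here (0.7 kcal/mol of 1.1 kcal/mol): the direction carries to a further step, the size much less so. Carried out on this step, the rule gives 5.6 kcal/mol plus 1.1 kcal/mol, that is 6.7 kcal/mol, and the calculation in the conductor-like model of toluene has 6.9 kcal/mol, and that leaves 0.2 kcal/mol, inside the margin; had nothing been added, 1.3 kcal/mol would lie between the two.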